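`C[C:3]1=[CH:1][C:6](=O)[C@@:4]1(C)Br`

Which bonds have to be made and broken among C1, C3, C4 and C6 in `C[C:3]1=[CH:1][C:6](=O)[C@@:4]1(C)Br>>C/[C:3]([CH:1]=[C:6]=O)=[C:4](/C)Br`? The step drawn here, read from left to right, is an electrocyclic ring opening of a cyclobutenone to a vinylketene. The reactant `C[C:3]1=[CH:1][C:6](=O)[C@@:4]1(C)Br` is a four-membered ring of C1, C3, C4 and C6. C6 carries the carbonyl oxygen, C1 carries one hydrogen, C3 carries a methyl group and is double-bonded to C1, and C4 carries a methyl group and a bromine atom and is a stereocentre. The one bond that breaks is C6-C4, and its loss opens the ring. No bond forms between atoms that stand unbonded in the reactant. C6-C1 rises to a double bond. C3-C4 rises to a double bond. C1-C3 drops to a single bond. The product `C/[C:4](Br)=[C:3](/C)[CH:1]=[C:6]=O` is an open chain in which C6 is doubly bonded to both the oxygen and C1. The drawing places the two methyl groups trans across C3-C4, and C4 is no longer a stereocentre. A reaction energy is the difference between the reactant and the product, each at its lowest located minimum; only the level of the energy changes: the geometries are those of B3LYP-D3(BJ)/def2-SVP; the energies are electronic, in the gas phase. For this step the calculation gives a reaction energy of 1.3 kcal/mol at B3LYP-D3(BJ)/def2-SVP and of -0.7 kcal/mol at B3LYP-D3(BJ)/def2-TZVP: the reaction energy shifts by -2.0 kcal/mol; the two levels give the reaction energy opposite signs. Over 919 counted steps of this class, the median shift is -1.8 kcal/mol and eight of ten fall between -2.9 kcal/mol and -0.7 kcal/mol; among those counted, this step lies inside that span. With a further step of this class in hand, the class's rule gives its reaction energy at B3LYP-D3(BJ)/def2-TZVP as the one at B3LYP-D3(BJ)/def2-SVP less 1.8 kcal/mol, allowing 1.1 kcal/mol (how far the span above reaches from its median); the margin is on the shift between the two levels alone, not on how accurate either level is. This step by the rule: 1.3 kcal/mol less 1.8 kcal/mol comes to -0.5 kcal/mol; the value computed at B3LYP-D3(BJ)/def2-TZVP is -0.7 kcal/mol; 0.2 kcal/mol apart, inside the margin. For steps of this kind the more reliable ωB97M-V/def2-TZVP puts the reaction energy about 4 kcal/mol higher than B3LYP-D3(BJ)/def2-TZVP does, which would make it about +3 kcal/mol for this step. In electronic energy the step is therefore uphill, not downhill.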